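Start with the ether as drawn, `CC(C)[c:10]1[cH:1][cH:7][cH:2][c:12]([O:11][CH2:9][CH:6]=[CH2:13])[cH:5]1`. Ring carbon C12 carries the oxygen O11, and O11 carries the allyl chain C9, C6 and C13, with its double bond between C6 and C13. Ring carbon C10 carries the isopropyl group. Two ring carbons flank C12. C5 lies between C12 and C10, right beside the carbon with the isopropyl group. C2 lies between C12 and C7, and C7 carries a hydrogen.

Which bonds change? On all four paths O11-C9 breaks and the chain end C13 binds to a ring carbon next to C12. C12-O11 rises to a double bond, C9-C6 rises to a double bond, and C6-C13 drops to a single bond.

Where does the fork lie? Two ring carbons are open to C13. At C5 the new bond is C5-C13, as on path 3, `CC(C)[c:10]1[cH:1][cH:7][cH:2][c:12]([O:11][CH2:9][CH:6]=[CH2:13])[cH:5]1>>CC(C)[C:10]1=[CH:1][CH:7]=[CH:2][C:12](=[O:11])[C@@H:5]1[CH2:13][CH:6]=[CH2:9]`, and on path 4, which ends in `[CH2:9]=[CH:6][CH2:13][C@@H:5]1[C:12](=[O:11])C=C[CH:1]=[C:10]1C(C)C`. At C2 the new bond is C2-C13, as on path 1, `CC(C)[c:10]1[cH:1][cH:7][cH:2][c:12]([O:11][CH2:9][CH:6]=[CH2:13])[cH:5]1>>CC(C)[C:10]1=[CH:5][C:12](=[O:11])[C@@H:2]([CH2:13][CH:6]=[CH2:9])[CH:7]=[CH:1]1`, and on path 2, which ends in `C=CC[C@@H]1C=CC(C(C)C)=CC1=O`. The products drawn for attack at C5 are mirror images, as are those for attack at C2, but the hand drawn is arbitrary: the ether is achiral, so each path gives both enantiomers.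

What separates two paths that attack the same ring carbon? The shape of the transition state. Path 3 and path 1 go through a chair, and path 4 and path 2 go through a boat. In a chair, the six atoms of the ring in which the bonds form and break lie roughly as in the chair form of cyclohexane; in a boat, they lie roughly as in its boat form.

What should the structures alone lead one to expect? Attack at C5 should bring the incoming allyl end close to the isopropyl group. That neighbour should add moderately to the barriers of path 3 and path 4. The forecaster reasoned that a chair would avoid eclipsing between C13 and the ring. The forecaster reasoned that a boat would bring eclipsing interactions and poorer orbital alignment at the forming bond. The forecaster judged that this boat penalty would exceed the one from a single adjacent alkyl group. The forecaster expected that the barriers would rise in the order path 1, path 3, path 2, path 4.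

The level is ωB97M-V/def2-TZVP//B3LYP-D3(BJ)/def2-SVP in the gas phase, the energies are given in electronic energy and a barrier is counted from the reactant at its lowest located minimum, unless something else is named. The blind forecast that the barriers would rise in the order path 1, path 3, path 2 and path 4 holds as far as the calculation tells them apart: in rising order of the barrier in electronic energy above the reactant at its lowest located minimum at ωB97M-V/def2-TZVP//B3LYP-D3(BJ)/def2-SVP in the gas phase: path 3, 39.7 kcal/mol, and path 1, 40.2 kcal/mol, about the same; path 4, 44.6 kcal/mol, and path 2, 44.8 kcal/mol, about the same.

How do the two chair paths stand to each other? The barrier in electronic energy above the reactant at its lowest located minimum at ωB97M-V/def2-TZVP//B3LYP-D3(BJ)/def2-SVP in the gas phase of path 3 and that of path 1 lie 0.5 kcal/mol apart, which counts as about the same. Path 3 and path 1 lie too close to name a winner.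

And the two boat paths? The barrier in electronic energy above the reactant at its lowest located minimum at ωB97M-V/def2-TZVP//B3LYP-D3(BJ)/def2-SVP in the gas phase of path 3 lies 4.9 kcal/mol below that of path 4. Beside it, the barrier in electronic energy above the reactant at its lowest located minimum at ωB97M-V/def2-TZVP//B3LYP-D3(BJ)/def2-SVP in the gas phase of path 2 lies 5.1 kcal/mol above that of path 3. The four paths span a range of 5.1 kcal/mol between the lowest and the highest value of the barrier in electronic energy above the reactant at its lowest located minimum at ωB97M-V/def2-TZVP//B3LYP-D3(BJ)/def2-SVP in the gas phase in the series.

How far have the bonds moved at each saddle point? The bond orders are of Wiberg's kind, in the IAO basis, at B3LYP-D3(BJ)/def2-SVP.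

Take the chair at C5. C5-C13 has made 40% of its change in bond order at the transition state of path 3, and O11-C9 has made 68% of its change in bond order. At the transition state of path 3, O11-C9 is further along than C5-C13. The same structure has a synchronicity of 0.74 at the transition state of path 3.

Now the chair at C2. C2-C13 has made 39% of its change in bond order at the transition state of path 1, and O11-C9 has made 69% of its change in bond order. At the transition state of path 1, C2-C13 is less advanced than O11-C9. This structure has a synchronicity of 0.72 at the transition state of path 1.

Then the boat at C5. C5-C13 has made 36% of its change in bond order at the transition state of path 4, and O11-C9 has made 72% of its change in bond order. At the transition state of path 4, C5-C13 is less advanced than O11-C9. Here the calculation has a synchronicity of 0.67 at the transition state of path 4.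

The boat at C2 remains. C2-C13 has made 36% of its change in bond order at the transition state of path 2, and O11-C9 has made 73% of its change in bond order. O11-C9 is further along than C2-C13 at the transition state of path 2. This saddle point comes with a synchronicity of 0.66 at the transition state of path 2.

Where do these saddle points stand along the way from ether to product? The transition state is central in all four paths.

What of the products themselves? In rising order of the reaction energy in electronic energy between the reactant and the product, each at its lowest located minimum at ωB97M-V/def2-TZVP//B3LYP-D3(BJ)/def2-SVP in the gas phase: path 1, 7.6 kcal/mol, and path 2, 7.6 kcal/mol, and path 3, 8.3 kcal/mol, and path 4, 8.3 kcal/mol, about the same.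

A second set of barriers remains. Path 3 has a barrier of 34.0 kcal/mol in electronic energy above the reactant at its lowest located minimum at B3LYP-D3(BJ)/def2-SVP in the gas phase on path 3. Path 1 has a barrier of 34.5 kcal/mol in electronic energy above the reactant at its lowest located minimum at B3LYP-D3(BJ)/def2-SVP in the gas phase on path 1. Path 4 has a barrier of 37.6 kcal/mol in electronic energy above the reactant at its lowest located minimum at B3LYP-D3(BJ)/def2-SVP in the gas phase on path 4. Path 2 has a barrier of 37.9 kcal/mol in electronic energy above the reactant at its lowest located minimum at B3LYP-D3(BJ)/def2-SVP in the gas phase on path 2.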